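The forecaster thought first of the two-atom bridge in this drawing. Here it is, from left to right: `C[C@H]1[C@H](C(=O)N(C)C)[C@@H:1]2[CH:5]=[CH:2][C@H:9]1[C:8](=O)[O:4]2>>O=[C:8]=[O:4].C[C@H]1[C@H](C(=O)N(C)C)[CH:1]=[CH:5][CH:2]=[CH:9]1`.

As drawn, from left to right, this step is a retro-Diels-Alder loss of carbon dioxide from the bicyclic adduct of a 2-pyrone and an alkene.

What does the drawing itself settle? C1 and C9 are the bridgeheads of the bicycle. Three bridges join them: O4 and C8 of the lactone, the alkene carbons C5 and C2, and two saturated carbons. O4 is bonded to C1 and C8 to C9. The carbon bearing the dimethylamide group stands on C1, and the carbon bearing the methyl group stands on C9. Two bonds break, C9-C8 and C1-O4. C9-C2 and C5-C1 rise to double bonds, C2-C5 drops to a single bond, and O4-C8 rises to a double bond. That leaves carbon dioxide and a six-membered carbocycle with two double bonds.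

What should the look of the saddle point be? The forecaster reasoned that carbon dioxide should be a very stable fragment to lose and that the conjugated diene ring should add to the gain. The forecaster argued that a strongly exothermic step should place the transition state on the reactant side, and that this should mean an early saddle point.

Which breaking bond should stretch further? The forecaster expected C1-O4 to be the less stretched partner. It reasoned that allylic character developing at C1 and the lone pairs of O4 should assist that stretching. The forecaster expected C9-C8 to extend further, since its cleavage should deliver the carbon dioxide unit outright.

How high should the climb be? The forecaster judged the barrier from the lactone type, which should offer no new ring of special stability as a reward.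

Now the height of the climb in the calculation. Energies are given in electronic energy at B3LYP-D3(BJ)/def2-TZVP//B3LYP-D3(BJ)/def2-SVP in the gas phase, unless something else is named, and a barrier is counted from the minimum at the reactant end of the path. Keeping the structures of the saddle point and of the minima on both sides as B3LYP-D3(BJ)/def2-SVP gave them, the barrier in electronic energy above the minimum at the reactant end of the path in the gas phase is 31.2 kcal/mol at B3LYP-D3(BJ)/def2-SVP, 38.2 kcal/mol at M06-2X/6-311+G(d,p), 36.5 kcal/mol at PBE0-D3(BJ)/def2-SVP, 35.4 kcal/mol at ωB97X-D/6-311+G(d,p) and 28.4 kcal/mol at B3LYP-D3(BJ)/def2-TZVP. The blind forecast of 28.0 kcal/mol for the barrier in electronic energy above the minimum at the reactant end of the path at B3LYP-D3(BJ)/def2-TZVP//B3LYP-D3(BJ)/def2-SVP in the gas phase came out 0.4 kcal/mol too low, which counts as a hit.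

What does the whole step release? The full step carries a -12.8 kcal/mol reaction energy in electronic energy between the minima at the two ends of the path at B3LYP-D3(BJ)/def2-TZVP//B3LYP-D3(BJ)/def2-SVP in the gas phase.

Does a continuum medium shift the climb? Going from the gas phase to a conductor-like polarizable continuum model of acetonitrile at B3LYP-D3(BJ)/def2-SVP, in electronic energy, lowers the barrier, counted from the reactant at its lowest located minimum, by 2.1 kcal/mol. The second medium comes next: going from the gas phase to a conductor-like polarizable continuum model of toluene at B3LYP-D3(BJ)/def2-SVP, in electronic energy, lowers the barrier, counted from the reactant at its lowest located minimum, by 1.1 kcal/mol.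

What lengths do the breaking bonds take? On the carbon side, the optimised structures open with C9-C8 at 1.52 Å at the reactant end of the path and reach C9-C8 at 1.76 Å at the transition state. The forecast of 2.25 Å for C9-C8 came out 0.49 Å too long.

On the oxygen side, the reactant carries C1-O4 at 1.45 Å at the reactant end of the path, and the saddle point carries C1-O4 at 2.20 Å at the transition state. The forecast of 2.05 Å for C1-O4 came out 0.15 Å too short, which counts as a hit. The guess that C9-C8 would stretch further than C1-O4 does not hold.

The last question concerns the bonding at the saddle point. The bond orders are of Wiberg's kind, in the IAO basis and the charges are IAO charges, at B3LYP-D3(BJ)/def2-SVP. The two breaking bonds stand at a bond order of 0.61 for C9-C8 at the transition state and a bond order of 0.26 for C1-O4. Around the ring, the same structure has a bond order of 1.25 for C9-C2 and a bond order of 1.43 for C5-C1. The old double bond shows a bond order of 1.45 for C2-C5, and the departing unit shows a bond order of 1.50 for O4-C8.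

Along the path the bonds change in one stage, with a synchronicity of 0.66 at the transition state. In sequence, along the path C1-O4 changes before C9-C8, and at the transition state, C1-O4 is further along than C9-C8. C9-C8 has covered 35% of the way to its product bond order at the transition state, while C1-O4 has covered 71% of the way to its product bond order. The two breaking bonds have made 53% of their change in bond order on average. The blind forecast that the transition state would be early does not hold: the saddle point is central. On the same geometries the more reliable ωB97M-V/def2-TZVP gives this step a barrier of 38.3 kcal/mol and a reaction energy of -5.4 kcal/mol.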